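`O=c1oc2c(-c3ccc(C(F)(F)F)cc3)cccc2n1C[C:6](=O)[O-:4].C[CH2:2][Br:9]`

A bond to make, O4-C2, and a bond to break, C2-Br9, are what I read off this drawing: `O=c1oc2c(-c3ccc(C(F)(F)F)cc3)cccc2n1C[C:6](=O)[O-:4].C[CH2:2][Br:9]>>C[CH2:2][O:4][C:6](=O)Cn1c(=O)oc2c(-c3ccc(C(F)(F)F)cc3)cccc21.[Br-:9]`. The drawing shows an SN2 attack on an alkyl halide by a carboxylate.

Take the substrate first, the partner on the left. O4 carries the negative charge and sits on C6, which also bears a carbonyl oxygen. C6 hangs from a methylene group on the ring nitrogen. That nitrogen belongs to a five-membered ring holding a carbonyl carbon and an oxygen, fused to a benzene ring. A phenyl ring with a trifluoromethyl group is attached to that benzene ring. In the bromoethane, C2 is a methylene carbon with a methyl group, two hydrogens and the bromine. On the right of the drawing, bromine stands alone as bromide and O4 is bonded to C2, which gives an ethyl ester.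

Now the questions I want answered. How long is C2-Br9 at the start, and how long are the two reacting bonds at the saddle point? How straight is the line through the three reacting atoms? For the bond to bromine, the optimised reactant structure has C2-Br9 at 1.98 Å at the reactant end of the path. Around C2, the calculation has lengths of 2.03 Å for O4-C2 and 2.49 Å for C2-Br9 in the transition state. The three atoms make an angle O4-C2-Br9 of 160° in the transition structure. For the new bond, the computed product has O4-C2 of length 1.44 Å at the product end.

As for the bonds themselves, Wiberg bond orders and charges come from GFN2-xTB. What do the two reacting bonds look like on that measure? They show O4-C2 with a bond order of 0.30 at the transition state and C2-Br9 with a bond order of 0.52. What about the bond between O4 and its neighbour in the carboxylate? There the calculation shows C6-O4 with a bond order of 1.39.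

Which partner gives up charge? The substrate has given up charge at the transition state, and the bromoethane has taken up charge at the saddle point.

That leaves the height of the climb. The source of the energies and structures is OrbMol v2, a neural network potential. For the climb, counting starts at the complex of the two partners, with gas-phase electronic energy, unless said otherwise. This step has a 17.5 kcal/mol barrier. The path began from a single starting conformer. The potential mimics ωB97M-V/def2-TZVPD.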